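In the reaction `Fc1c(F)c(F)c(/[CH:4]=[CH:5]/[CH2:3][O:2][C:9](C(Cl)(Cl)Cl)=[NH:7])c(F)c1F>>Fc1c(F)c(F)c([C@@H:4]([NH:7][C:9](C(Cl)(Cl)Cl)=[O:2])[CH:5]=[CH2:3])c(F)c1F`, the bond N7-C4 has to be made and the bond O2-C3 has to be broken. The step drawn here, read from left to right, is a [3,3]-sigmatropic rearrangement of an allylic imidate to an amide (the Overman type). The reactant, `[NH:7]=[C:9]([O:2][CH2:3]/[CH:5]=[CH:4]/c1c(F)c(F)c(F)c(F)c1F)C(Cl)(Cl)Cl`, is the imidate of a trichloromethyl-bearing carbon unit and an allylic alcohol. At its centre stands C9, which carries the trichloromethyl group, a double bond to N7 and a single bond to O2. N7 bears one hydrogen and has no other partner. O2 links C9 to C3, a methylene carbon, and C3 is joined to C5, one carbon of an alkene. The other alkene carbon, C4, bears one hydrogen and a pentafluorophenyl ring, in which every ring carbon apart from the point of attachment carries fluorine. The alkene is drawn trans, with the ring and C3 on opposite sides of the C5-C4 double bond. The atoms N7, C9, O2, C3, C5 and C4 form an open chain in the reactant, and its two ends are the atoms of the new bond. The product, `[CH2:3]=[CH:5][C@H:4]([NH:7][C:9](=[O:2])C(Cl)(Cl)Cl)c1c(F)c(F)c(F)c(F)c1F`, is a trichloroacetamide. N7-C9 drops to a single bond, and C9-O2 rises to a double bond, which leaves O2 as the carbonyl oxygen. C5-C4 drops to a single bond, and C3-C5 rises to a double bond, which makes C3 the methylene end of a vinyl group. C4 has three neighbours in the reactant. In the product it has four different ones, namely hydrogen, the pentafluorophenyl ring, N7 and C5, and it is drawn as a stereocentre of one configuration. The energies are electronic, in the gas phase; by reaction energy is meant the difference between the reactant and the product, each at its lowest located minimum; the geometries come from B3LYP-D3(BJ)/def2-SVP and stay the same at both levels. At B3LYP-D3(BJ)/def2-SVP this step's reaction energy is -14.2 kcal/mol; at B3LYP-D3(BJ)/def2-TZVP it is -13.0 kcal/mol; that is a shift of +1.2 kcal/mol. Over 279 counted steps of this class, the median shift is +1.6 kcal/mol and eight of ten fall between +0.6 kcal/mol and +2.5 kcal/mol; this step is among those counted and lies inside that span. With a further step of this class in hand, add 1.6 kcal/mol to the value at B3LYP-D3(BJ)/def2-SVP, and the result estimates that step's reaction energy at B3LYP-D3(BJ)/def2-TZVP, usually to within 1.0 kcal/mol (how far that span reaches from its median); the margin tells how well the one level can stand in for the other in this class, not how accurate either is. Worked on this step, -14.2 kcal/mol plus 1.6 kcal/mol makes -12.6 kcal/mol; at B3LYP-D3(BJ)/def2-TZVP the calculation gives -13.0 kcal/mol, a gap of 0.4 kcal/mol, inside the margin.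

How often such an estimate holds was counted on some computed cases of the class; for further cases it may hold less often.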